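Look at the two azides as drawn. In `COC[N:4]=[N+:5]=[N-:3]` the substituted nitrogen N4 carries a methoxymethyl group, joined through a saturated carbon that bears an ether oxygen. In `[N-:3]=[N+:5]=[N:4]c1ccccc1Cl` the same nitrogen carries a 2-chlorophenyl ring, with the chlorine on the ring carbon next to the one bonded to N4. Both azides meet one alkene, `C[C:7](C)=[CH:1]CC#N`, with two methyl groups on C7 and a cyanomethyl group on C1. The methoxymethyl reaction is `COC[N:4]=[N+:5]=[N-:3].C[C:7](C)=[CH:1]CC#N>>COC[N:4]1[N:5]=[N:3][C:7](C)(C)[C@H:1]1CC#N`, and the 2-chlorophenyl reaction is `Clc1ccccc1[N:4]=[N+:5]=[N-:3].C[C:7](C)=[CH:1]CC#N>>C[C:7]1(C)[N:3]=[N:5][N:4](c2ccccc2Cl)[C@@H:1]1CC#N`. N4-C1 and N3-C7 are the new bonds in both. The product has a five-membered ring. The one change sits directly on N4, an atom that takes up a new bond.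

The forecaster reasoned that the two methyl groups on C7 would push electron density into the double bond. It reasoned that such an alkene would react fastest with an azide whose empty orbital lay low. The forecaster thought that a ring with a chlorine on it would lower that orbital. A methoxymethyl group was expected to behave like a plain alkyl group. The forecaster expected the twisting of the ring and the nearby chlorine to trim that advantage. The forecaster concluded that the 2-chlorophenyl azide should have the lower barrier, and it guessed the size of the gap.

Unless the sentence names something else, read every energy as electronic energy at ωB97M-V/def2-TZVP on geometries from B3LYP-D3(BJ)/def2-SVP in the gas phase and every barrier as measured from the separated molecules. On the direction of the change, the blind forecast that the 2-chlorophenyl member would have the lower barrier holds: the barrier in electronic energy above the separated molecules at ωB97M-V/def2-TZVP//B3LYP-D3(BJ)/def2-SVP in the gas phase for the methoxymethyl member, 20.8 kcal/mol, is higher than that for the 2-chlorophenyl member, 18.8 kcal/mol. The blind forecast of 2.0 kcal/mol for the gap by which the 2-chlorophenyl member would lie below the other, both barriers taken in electronic energy above the separated molecules at ωB97M-V/def2-TZVP//B3LYP-D3(BJ)/def2-SVP in the gas phase, came out exactly right, which counts as a hit.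

Going from the methoxymethyl group to the 2-chlorophenyl ring on N4, the barrier in electronic energy above the separated molecules at ωB97M-V/def2-TZVP//B3LYP-D3(BJ)/def2-SVP in the gas phase of the 2-chlorophenyl member lies 2.0 kcal/mol below that of the methoxymethyl member. The level used for the geometries has its own pair of numbers: the barrier in electronic energy above the separated molecules at B3LYP-D3(BJ)/def2-SVP in the gas phase for the methoxymethyl member, 13.1 kcal/mol, and that for the 2-chlorophenyl member, 12.5 kcal/mol, are about the same. The closed ring is the end point of both reactions, and the reaction energy in electronic energy between the separate, relaxed molecules of the two sides at ωB97M-V/def2-TZVP//B3LYP-D3(BJ)/def2-SVP in the gas phase for the 2-chlorophenyl member, -35.5 kcal/mol, is lower than that for the methoxymethyl member, -34.2 kcal/mol.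

Now the transition states, where the reacting atoms form a ring of five atoms in each member. The bond to ask about at the start is N4-C1, formed at the nitrogen that carries the changed group. Bond orders are Wiberg bond orders in the IAO basis, at B3LYP-D3(BJ)/def2-SVP. The two members are about the same in the N4-C1 distance, the mean share of their change in bond order that the two forming bonds have made and the synchronicity, all at the transition state. The transition state is early in both members.

Next, each member's two forming bonds can be read side by side. N4-C1 at the transition state of the methoxymethyl member, 2.18 Å, and N3-C7, 2.15 Å, are about the same. N3-C7 at the transition state of the 2-chlorophenyl member, 2.08 Å, is shorter than N4-C1, 2.15 Å.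

That leaves N3-C7, formed at the end nitrogen of the azide, two bonds away from N4. Across the pair, N3-C7 at the transition state of the methoxymethyl member, 2.15 Å, is longer than that bond at the transition state of the 2-chlorophenyl member, 2.08 Å.

Does the N3-C7 distance at the transition state go along with the barrier in this pair?

In this pair the lower barrier in electronic energy above the separated molecules at ωB97M-V/def2-TZVP//B3LYP-D3(BJ)/def2-SVP in the gas phase goes with the shorter N3-C7 distance at the transition state.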